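I start with the two structures as drawn: `COC(=O)[C:6]#[N+:8][N-:1]C.CC(=O)[C:2](C)=[CH2:5]>>COC(=O)[C:6]1=[N:8][N:1](C)[CH2:5][C@@:2]1(C)C(C)=O`. I take the left molecule, `C[N-:1][N+:8]#[C:6]C(=O)OC`. C6 carries the methyl ester group. C6 is drawn with a triple bond to N8. N8 has the formal plus charge and has only two neighbours, C6 and N1. N1 has the formal minus charge and carries a methyl group. So I have a chain of three atoms, with C6 and N1 at its ends.

Now the other molecule, `[CH2:5]=[C:2](C)C(C)=O`. C2 carries a methyl group and an acetyl group. C2 is double-bonded to C5, a methylene end with two hydrogens and no other group. The ketone carbonyl therefore sits right next to the alkene, on C2.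

Then the right side, `COC(=O)[C:6]1=[N:8][N:1](C)[CH2:5][C@@:2]1(C)C(C)=O`. It has a five-membered ring. Going round it, I pass C6, N8, N1, C5 and C2. I read off the changes. Two bonds form: C6-C2 and N1-C5. C2-C5 drops to a single bond. C6-N8 is drawn triple on the left and double on the right. The ester stays on C6, and the methyl stays on N1. C2 keeps its methyl and acetyl groups and ends with four carbon neighbours.

The step drawn here, read from left to right, is a 1,3-dipolar cycloaddition of a nitrile imine to an alkene.

I need energies and bond orders next. Here the level is B3LYP-D3(BJ)/def2-SVP in the gas phase, energies are told in electronic energy and a barrier is measured from the complex of the two partners, save where something else is named. As for the numbers on atoms and bonds, the charges are IAO charges and the bond orders are of Wiberg's kind, in the IAO basis.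

I keep my eyes on C6-C2 and N1-C5. 25% into the stretch of the path in which the bonds change, the electronic energy at B3LYP-D3(BJ)/def2-SVP in the gas phase stands at 6.3 kcal/mol above the complex of the two partners; C6-C2 is 2.51 Å long (bond order 0.14), N1-C5 is 2.36 Å long (0.18).

Where does the transition state lie? 33% of the stretch of the path in which the bonds change lies before the transition state.

How high is the barrier? The calculation gives a barrier that comes to 6.6 kcal/mol above the complex of the two partners, in electronic energy at B3LYP-D3(BJ)/def2-SVP in the gas phase. Beside it stands a barrier that comes to 8.7 kcal/mol above the complex of the two partners, in electronic energy at ωB97M-V/def2-TZVP//B3LYP-D3(BJ)/def2-SVP in the gas phase.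

How far have the two forming bonds come at that saddle point? Early or late is judged here by the bond orders: on average the two forming bonds have come 22% of their way at the transition state (early under 40%, late over 60%), which makes it early; the place on the way, in per cent of the stretch, is a second measure. Along the path the bonds change in one stage.

I go on along the path and check C6-C2 and N1-C5 again. 50% into the stretch of the path in which the bonds change, the electronic energy at B3LYP-D3(BJ)/def2-SVP in the gas phase stands at 3.4 kcal/mol above the complex of the two partners; C6-C2 is 2.25 Å long (bond order 0.39), N1-C5 is 2.08 Å long (0.46). At 50% of that stretch the path is not yet at its end: the energy there lies 63.0 kcal/mol above the minimum at the product end of the path. The step comes with a -59.6 kcal/mol reaction energy between the minima at the two ends of the path, in electronic energy at B3LYP-D3(BJ)/def2-SVP in the gas phase.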